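In `CCC(=O)[C:4]1=[CH:2][CH2:5][S:1](=O)(=O)[CH2:3][CH:10]=[CH:6]1>>CCC(=O)/[C:4]([CH:2]=[CH2:5])=[CH:6]/[CH:10]=[CH2:3].O=[S:1]=O`, C5-S1 and C3-S1 have to break, and the double bonds to be made lie along the carbon chain from C5 to C3. The step drawn here, read from left to right, is a cheletropic loss of sulfur dioxide from a 2,7-dihydrothiepine 1,1-dioxide to a hexa-1,3,5-triene whose middle double bond is cis along the chain. The reactant `CCC(=O)[C:4]1=[CH:2][CH2:5][S:1](=O)(=O)[CH2:3][CH:10]=[CH:6]1` is a seven-membered ring of S1, C5, C2, C4, C6, C10 and C3. S1 carries two oxygen atoms and stands between the methylene carbons C5 and C3. C4 is doubly bonded to C2, C6 is doubly bonded to C10, and a single bond joins C4 to C6. C4 also bears the propanoyl group, attached through its carbonyl carbon, while C2, C6 and C10 each bear one hydrogen. S1 leaves with both its oxygens as `O=S=O`. In the open chain `[CH2:3]=[CH:10]/[CH:6]=[C:4](\[CH:2]=[CH2:5])C(=O)CC`, C5-C2 rises to a double bond, as do C4-C6 and C10-C3, while C2-C4 and C6-C10 each drop to a single bond. C5 and C3 are now terminal methylene ends, and C4 bears the propanoyl group and the vinyl group of C2 and C5. Electronic energies in the gas phase, barriers from the reactant at its lowest located minimum; both levels on geometries from B3LYP-D3(BJ)/def2-SVP. +1.6 kcal/mol: by so much this step's barrier moves from B3LYP/def2-SVP, 19.1 kcal/mol, to B3LYP-D3(BJ)/def2-SVP, 20.7 kcal/mol. Among the 137 steps of its class computed alike the median move is +1.6 kcal/mol; between +0.9 kcal/mol and +1.8 kcal/mol lie eight of ten: this step lies inside that span. For a next step computed alike expect the barrier at B3LYP-D3(BJ)/def2-SVP within 0.7 kcal/mol of its barrier at B3LYP/def2-SVP plus the class's median: eight of ten or more of the counted steps lay inside. If nothing is added, this step's barrier at B3LYP/def2-SVP is 1.6 kcal/mol off the one at B3LYP-D3(BJ)/def2-SVP; the class's median added gives a sum of 20.7 kcal/mol, 0.0 kcal/mol away: within the allowance. This step is itself among the 137 steps counted. This step's barrier is better taken from ωB97M-V/def2-TZVP, which on the same geometries gives 38.0 kcal/mol.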